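Cyano groups sit on both partners of `N#C[c:7]1[cH:1][cH:6]o[cH:4]1.N#C[C:9]#[CH:2]>>N#C[C:7]1=[CH:1][C@@H:6]2O[C@H:4]1[C:9](C#N)=[CH:2]2`: one on C7 of the furan ring, one on C9 of the alkyne. The step drawn here, read from left to right, is a Diels-Alder reaction with an alkyne as the dienophile.

The furan `N#C[c:7]1[cH:1][cH:6]o[cH:4]1` is a five-membered ring of four carbons and one oxygen. C4 and C6 are the two ring carbons bonded to the oxygen, and each bears one hydrogen; they are the ends of the diene. C4 has the cyano-bearing C7 as its neighbour, while C6 has C1, which bears one hydrogen. In the Kekulé structure of the furan, C6-C1 and C7-C4 are the double bonds and C1-C7 is the single bond between them. The alkyne `N#C[C:9]#[CH:2]` is a chain with a triple bond between C2 and C9; C2 bears one hydrogen and C9 bears the cyano group.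

Two bonds form. C6-C2 joins the hydrogen-bearing end of the alkyne to the furan carbon beside C1, and C4-C9 joins the cyano-bearing end to the furan carbon beside C7. Four bonds change order. C6-C1 drops to a single bond, C7-C4 drops to a single bond, C1-C7 rises to a double bond, and the triple bond C2-C9 becomes a double bond. The product `N#C[C:7]1=[CH:1][C@@H:6]2O[C@H:4]1[C:9](C#N)=[CH:2]2` holds a new six-membered carbon ring, bridged across C4 and C6 by the oxygen, with one hydrogen on each of these two carbons and a cyano group on each of the two neighbours of C4.

Barriers from the separated molecules, in electronic energy, in the gas phase, on geometries optimised at B3LYP-D3(BJ)/def2-SVP. This step's barrier is 20.1 kcal/mol at B3LYP-D3(BJ)/def2-SVP and 23.9 kcal/mol at ωB97M-V/def2-TZVP: it moves by +3.8 kcal/mol. For that change the class's median is +5.5 kcal/mol over 78 steps computed alike; eight of ten lie between +3.9 kcal/mol and +7.8 kcal/mol; this step lies under the lower end of that span. For a next step of this class computed alike: add the class's median to the barrier at B3LYP-D3(BJ)/def2-SVP and allow for 2.3 kcal/mol: so near the sum came to the barrier at ωB97M-V/def2-TZVP in eight of ten or more of these steps. For this step the sum is 25.6 kcal/mol and the barrier at ωB97M-V/def2-TZVP 23.9 kcal/mol: 1.7 kcal/mol apart, within the allowance.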